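A: On seeing the structures, the forecaster thought of a fragmentation in which the amide nitrogen changes partners. The starting acid amide is `C[CH:9]([C:1](=O)O)[C:3](=O)[NH2:4]`, and it ends as `C[CH:9]=[C:3]=O` and `O=[C:1](O)[NH2:4]`.

B: Read me the bonds off the drawing.

A: C9 carries a methyl group, the acid carbon C1 and the amide carbon C3. N4 sits on C3. In the products N4 sits on C1, so C1-N4 forms. C9-C1 breaks and C3-N4 breaks. Between C9 and C3 the drawn single bond rises to a double bond.

B: So the reacting atoms are N4, C3, C9 and C1. What shape would that give?

A: The forecaster pictured a four-membered array of exactly these atoms. It reasoned that the nitrogen lone pair would add to C1. It reasoned that the pair of the bond from C9 to the acid carbon would fold into the new double bond.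

B: And how did it get from that picture to a barrier?

A: The forecaster argued that a four-center fragmentation with a carbon-carbon bond breaking and a heteroatom migrating should cost well above what polar additions cost. The forecaster held that the methyl group and the hydroxyl group would do little for the developing charges. From that it guessed its barrier.

B: What about the position of the transition state and the lengths?

A: The forecaster expected a central transition state. It expected the new bond to nitrogen to be still long there, and it expected the old amide bond to be stretched beyond its amide length.

B: Then to the calculation. What does the saddle point look like?

A: The amide bond starts from a C3-N4 distance of 1.36 Å at the reactant end of the path, and the bond to the acid carbon from a C9-C1 distance of 1.52 Å. The saddle point shows lengths of 1.57 Å for C1-N4 and 2.05 Å for C9-C1 and 1.62 Å for C3-N4 at the transition state. The new bond to nitrogen ends at a C1-N4 distance of 1.36 Å at the product end of the path.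

B: Lengths alone tell me only so much. How do the bond orders stand?

A: A word on terms: by bond order is meant the Wiberg bond order in the IAO basis, by charge the IAO charge, at B3LYP-D3(BJ)/def2-SVP. The calculation gives C1-N4 with a bond order of 0.74 at the transition state and C3-N4 with a bond order of 0.71. For the carbon-carbon pair it gives C9-C1 with a bond order of 0.41 and C9-C3 with a bond order of 1.23.

B: And measured against each bond's whole change?

A: C1-N4 stands at 62% of its change in bond order. C9-C1 stands at 57% of its change in bond order, and C3-N4 stands at 43% of its change in bond order. Over the set, the three forming and breaking bonds have made 54% of their change in bond order on average.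

B: Is there any intermediate on the way?

A: By the calculation, the path has a single stage.

B: Where does the charge go in that ring?

A: On nitrogen the calculation gives -0.49 e on N4 at the reactant end of the path and then -0.34 e on N4 at the transition state. On the central carbon it gives -0.20 e on C9 at the reactant end of the path and then -0.30 e on C9 at the transition state.

B: Now the energies. By what convention?

A: Here energies are given in electronic energy at ωB97M-V/def2-TZVP//B3LYP-D3(BJ)/def2-SVP in the gas phase, unless something else is named, and a barrier is counted from the minimum at the reactant end of the path. The calculation gives a 71.9 kcal/mol barrier in electronic energy above the minimum at the reactant end of the path at ωB97M-V/def2-TZVP//B3LYP-D3(BJ)/def2-SVP in the gas phase. For the whole step it gives a reaction energy of 29.5 kcal/mol in electronic energy between the minima at the two ends of the path at ωB97M-V/def2-TZVP//B3LYP-D3(BJ)/def2-SVP in the gas phase.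

B: Does the barrier hang on the functional?

A: On this one geometry the barrier in electronic energy above the minimum at the reactant end of the path in the gas phase comes to 71.2 kcal/mol at B3LYP-D3(BJ)/def2-SVP, 71.5 kcal/mol at M06-2X/def2-TZVP and 71.9 kcal/mol at ωB97M-V/def2-TZVP.

B: Then the verdicts, one by one. The barrier?

A: On the height, the blind forecast of 61.0 kcal/mol for the barrier in electronic energy above the minimum at the reactant end of the path at ωB97M-V/def2-TZVP//B3LYP-D3(BJ)/def2-SVP in the gas phase came out 10.9 kcal/mol too low.

B: The position?

A: On that point, the blind forecast that the transition state would be central holds: this is a central transition state.

B: And the two bonds at nitrogen?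

A: For the new bond, the blind forecast of 1.90 Å for C1-N4 at the transition state came out 0.33 Å too long. For the old one, the forecast of 1.80 Å for C3-N4 came out 0.18 Å too long.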